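The groups on and next to the reacting atoms can be read straight off the drawing: `C[C:5]1=[C:6](c2ccncc2)[O:7][C:10](=[O:2])[C:8]1=[O:4]>>C[C:5]([C:6](c1ccncc1)=[O:7])=[C:8]=[O:4].[C-:10]#[O+:2]`. As drawn, from left to right, this step is a loss of carbon monoxide from a furan-2,3-dione to an alpha-oxoketene. The reactant is a ring of five atoms, C5, C6, O7, C10 and C8, with O7 as its one oxygen. C5 carries a methyl group, and C6 carries a pyridine ring, joined through the carbon opposite the pyridine nitrogen. A double bond links C5 to C6. C10 and C8 are neighbouring carbonyl carbons: C10 holds O2 and is bonded to O7, while C8 holds O4 and is bonded to C5. Two bonds break, O7-C10 and C10-C8. C10 leaves with O2 as carbon monoxide, drawn with a triple bond, a formal negative charge on carbon and a formal positive charge on oxygen. O7-C6 rises to a double bond, and C6 is the ketone carbon of the open-chain product. C5-C6 drops to a single bond. C8-C5 rises to a double bond, and C5, C8 and O4 make up the ketene unit. Barriers are told in electronic energy, at B3LYP-D3(BJ)/def2-SVP; each barrier stands above the reactant at its lowest located minimum; nothing was optimised in a solvent model: the gas-phase geometries are kept, and the energy in such a model is computed on them as they are. This step has a barrier of 34.8 kcal/mol in the gas phase and one of 36.3 kcal/mol in a conductor-like polarizable continuum model of toluene, and the shift is +1.5 kcal/mol. In the class as counted, 368 steps, a median shift of +1.7 kcal/mol is found, and a span of +0.9 kcal/mol to +2.0 kcal/mol for eight of ten; this step is one of the counted; it lies within that span. If a further step of this class is in question, add 1.7 kcal/mol to the value in the gas phase, and the result estimates that step's barrier in the conductor-like model of toluene; the margin on that is 0.8 kcal/mol (so far does the span reach from its median); the margin tells how well the one medium's barrier can stand in for the other's, nothing on the continuum model's accuracy. Carried out on this step, the rule gives 34.8 kcal/mol plus 1.7 kcal/mol, that is 36.5 kcal/mol, and the calculation in the conductor-like model of toluene has 36.3 kcal/mol; the two lie 0.2 kcal/mol apart, inside the margin; with nothing added the gap would be 1.5 kcal/mol.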